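`COC(=O)[C:5](C#N)=[N+:8]=[N-:4].FC(F)(F)[C:1]#[N:9]`

Student: How do these two molecules close a ring, and how high is the barrier on the way there?

Tutor: Start with the ring of five atoms in which the bonds change: C5, N8, N4, N9 and C1. The reaction as drawn is `COC(=O)[C:5](C#N)=[N+:8]=[N-:4].FC(F)(F)[C:1]#[N:9]>>COC(=O)[C@:5]1(C#N)[N:8]=[N:4][N:9]=[C:1]1C(F)(F)F`. As drawn, from left to right, this step is a 1,3-dipolar cycloaddition of a diazo compound to a cyano group. Partner A is `COC(=O)[C:5](C#N)=[N+:8]=[N-:4]`, which bears N4, C5 and N8, and partner B is `[N:9]#[C:1]C(F)(F)F`, which bears C1 and N9.

Now read the drawing. Two bonds form, C5-C1 and N4-N9. C5-N8 drops to a single bond, and C1-N9 is drawn triple on the left and double on the right. C5 carries the ester group and the cyano group, while C1 carries the trifluoromethyl group. That leaves several open questions, and we can take them one at a time.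

How many stages does the path have? The path has a single stage.

How long are the new bonds at the saddle point? The optimised structure has 1.96 Å for C5-C1 and 2.14 Å for N4-N9 at the transition state. The ring closes with C5-C1 measuring 1.51 Å at the product end of the path and N4-N9 measuring 1.47 Å.

How far has each bond come? Here, by bond order is meant the Wiberg bond order in the IAO basis, by charge the IAO charge, at B3LYP-D3(BJ)/def2-SVP. C5-C1 stands at 48% of its change in bond order at the transition state, and N4-N9 stands at 34% of its change in bond order. The other three ring bonds stand at C5-N8 with a bond order of 1.08, C1-N9 with a bond order of 2.42 and N8-N4 with a bond order of 2.39. Where does that place the structure between the two ends? The two forming bonds have made 41% of their change in bond order on average, and the saddle point is central.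

Which partner gives electrons? In the calculation, partner A has given up 0.17 e of charge at the transition state, and partner B has taken up 0.17 e of charge at the transition state.

Now for the energies. Note that unless something else is named, an energy here is an electronic energy at M06-2X/def2-TZVP on geometries from B3LYP-D3(BJ)/def2-SVP in the gas phase and a barrier is counted from the separated molecules. How high is the climb? The calculation gives a 27.3 kcal/mol barrier in electronic energy above the separated molecules at M06-2X/def2-TZVP//B3LYP-D3(BJ)/def2-SVP in the gas phase.

What does it cost to bend each partner into shape? The electronic distortion energy of partner B at B3LYP-D3(BJ)/def2-SVP in the gas phase, 14.2 kcal/mol, is smaller than that of partner A, 28.8 kcal/mol. How does that cost meet the attraction between the partners? The 28.8 kcal/mol of electronic energy to distort partner A, the 14.2 kcal/mol of electronic energy to distort partner B and the electronic interaction energy of -23.3 kcal/mol between them add up to the barrier of 19.7 kcal/mol in electronic energy above the separated molecules at B3LYP-D3(BJ)/def2-SVP in the gas phase.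

Where does the step end? It ends with a reaction energy that comes to 3.8 kcal/mol in electronic energy between the separate, relaxed molecules of the two sides at M06-2X/def2-TZVP//B3LYP-D3(BJ)/def2-SVP in the gas phase.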